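Methoxymethyl member: `COC/[N:2]=[C:1](\C)[O:5][C:8](C)=O>>COC[N:2]([C:1](C)=[O:5])[C:8](C)=O`. Ethyl member: `CC/[N:2]=[C:1](\C)[O:5][C:8](C)=O>>CC[N:2]([C:1](C)=[O:5])[C:8](C)=O`. Each of the two reactions drawn here, read from left to right, is a Mumm rearrangement.

The one change: N2 carries a methoxymethyl group in the methoxymethyl member and an ethyl group in the ethyl member, and every other atom of the two drawings is the same. That group sits directly on a reacting atom: N2 is an atom that gains a bond. In both members the carbon attached to N2 is a methylene; the methoxymethyl member has an ether oxygen next along the chain, then a methyl, and the ethyl member has a methyl right at that spot.

Each reactant is an open chain: C1 bears a methyl, has a double bond to N2 and a single bond to O5, and O5 carries an acetyl group through its carbonyl carbon C8. In both reactions the acetyl group shifts from oxygen to nitrogen within the one molecule. N2-C8 forms and O5-C8 breaks. In the same step C1-N2 drops to a single bond and C1-O5 rises to a double bond. O5 ends as a carbonyl oxygen on C1, and C8 keeps its methyl and its own carbonyl oxygen. Each product is an imide and an isomer of its reactant: N2 holds three carbons, namely the methylene of the varied group, C1 and C8, and C1 and C8 each belong to an acetyl group.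

At 1.0 kcal/mol or less a gap counts as too close to call; all barriers here come from one level, B3LYP-D3(BJ)/def2-SVP, in the gas phase; both kinds of energy rest on the geometries computed at B3LYP-D3(BJ)/def2-SVP, and the harmonic frequencies are computed there too; either member's barrier starts from the reactant at its lowest located minimum; a free energy here means 298.15 K and an ideal gas at 1 atm for every molecule. In electronic energy, the methoxymethyl member has a barrier of 16.4 kcal/mol and the ethyl member one of 18.1 kcal/mol: the methoxymethyl member has the lower barrier, by 1.7 kcal/mol. The methoxymethyl member's barrier stands at 17.1 kcal/mol and the ethyl member's at 18.4 kcal/mol in free energy; the methoxymethyl member's is the lower by 1.3 kcal/mol. The methoxymethyl member's barrier moves by +0.7 kcal/mol from electronic energy to free energy, the ethyl member's by +0.3 kcal/mol: the gap (the ethyl member's barrier less the methoxymethyl member's) goes from +1.7 kcal/mol to +1.3 kcal/mol and so moves by 0.4 kcal/mol. With 141 pairs of 117 reactions of this class counted, a single barrier moves by a median of 0.3 kcal/mol, the gap of a pair by a median of 0.3 kcal/mol, signs left aside; eight of ten gaps stay within 0.6 kcal/mol; the order that is called in electronic energy, in 74 pairs, stands in free energy in 69, is turned round in none and is too close to call in 5; this pair is one of those counted. If a further pair of this class is in question, take the gap in electronic energy as the estimate of the gap in free energy, usually to within 0.6 kcal/mol; a barrier by itself moves by 0.3 kcal/mol in the median, no further than a gap (0.3 kcal/mol); these numbers are on the change of the kind of energy alone, not on how true the harmonic treatment is. This pair's gap moves by 0.4 kcal/mol, within the allowance of 0.6 kcal/mol; and the order stands: the lower barrier is the methoxymethyl member's in electronic energy and in free energy.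

How often such an estimate holds was counted on some computed cases of the class; for further cases it may hold less often.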